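Bonds to make and break in `N#C[C:8](=[CH2:5])[CH-:3][N+:7]#[C:4]C1CCCC1>>N#C[C:8]1=[CH:3][N:7]=[C:4](C2CCCC2)[CH2:5]1`: C4-C5 is the new bond, tying the methylene end C5 to C4, the carbon that carries the cyclopentyl group, and nothing is drawn as breaking. Bond orders move as well. C3-C8 rises to a double bond. C8-C5 drops to a single bond. C4-N7 goes from triple as drawn to double. On the left, the open chain runs C5, C8, C3, N7, C4, and the two ends of that chain are what meet. The formal charges on C3 and N7 are gone on the right-hand side, and the cyano group stays on C8 throughout. The product `N#CC1=CN=C(C2CCCC2)C1` has a five-membered ring.

The step drawn here, read from left to right, is a 1,5-electrocyclisation of a C-vinyl nitrile ylide.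

Open questions for later me: how high is the barrier of this step? Does that height keep one value when the kind of energy changes? What becomes of it when the zero of the count moves?

Ground rules for these notes: the setting, unless another is named: electronic energy, ωB97M-V/def2-TZVP//B3LYP-D3(BJ)/def2-SVP, the gas phase, with a barrier measured from the reactant at its lowest located minimum. The calculation finds a barrier that comes to 10.0 kcal/mol in electronic energy above the reactant at its lowest located minimum at ωB97M-V/def2-TZVP//B3LYP-D3(BJ)/def2-SVP in the gas phase. That is the bare number, and from here I walk through the kinds of energy one at a time.

With zero-point energy in the count, the step has a barrier that comes to 9.7 kcal/mol in electronic energy with zero-point energy above the reactant at its lowest located minimum at ωB97M-V/def2-TZVP//B3LYP-D3(BJ)/def2-SVP in the gas phase. Enthalpy is the next rung, and here the computed step carries a barrier that comes to 9.1 kcal/mol in enthalpy above the reactant at its lowest located minimum at ωB97M-V/def2-TZVP//B3LYP-D3(BJ)/def2-SVP in the gas phase. Free energy with harmonic modes brings a barrier that comes to 11.0 kcal/mol in free energy (harmonic, 1 atm) above the reactant at its lowest located minimum at ωB97M-V/def2-TZVP//B3LYP-D3(BJ)/def2-SVP in the gas phase. For the low modes, the Grimme treatment brings a barrier that comes to 10.5 kcal/mol in free energy (low modes after Grimme, 1 atm) above the reactant at its lowest located minimum at ωB97M-V/def2-TZVP//B3LYP-D3(BJ)/def2-SVP in the gas phase.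

Reminder on the standard state: it is the reference condition at which every species is taken to be present when its free energy is quoted, a fixed pressure for a gas and a fixed molarity for a dissolved species. Switched to the molar standard state, the harmonic treatment comes with a barrier that comes to 11.0 kcal/mol in free energy (harmonic, 1 M) above the reactant at its lowest located minimum at ωB97M-V/def2-TZVP//B3LYP-D3(BJ)/def2-SVP in the gas phase. The Grimme treatment at that standard state comes with a barrier that comes to 10.5 kcal/mol in free energy (low modes after Grimme, 1 M) above the reactant at its lowest located minimum at ωB97M-V/def2-TZVP//B3LYP-D3(BJ)/def2-SVP in the gas phase.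

That leaves the starting point of the count. The drawing has one molecule on the left, so there are no two partners to separate and no complex between them to count from. A second zero goes in these notes, and with it the step has a barrier that comes to 10.0 kcal/mol in electronic energy above the minimum at the reactant end of the path at ωB97M-V/def2-TZVP//B3LYP-D3(BJ)/def2-SVP in the gas phase.

Where does the step lead? The step has a reaction energy of -51.1 kcal/mol in electronic energy between the minima at the two ends of the path at ωB97M-V/def2-TZVP//B3LYP-D3(BJ)/def2-SVP in the gas phase. It also has a reaction energy of -42.8 kcal/mol in electronic energy between the minima at the two ends of the path at B3LYP-D3(BJ)/def2-SVP in the gas phase.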